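The problem as it is set: carbon monoxide meets an imidate whose oxygen bears an amino group, and one molecule results, `[C-:9]#[O+:2].[H]/N=[C:5](/C(C)C)[O:8]N>>[H]/N=[C:5](/C(C)C)[C:9](=[O:2])[O:8]N`. How high is the barrier, and which of the two new bonds to C9 is further along at the transition state? On the convention of the answer: the level is B3LYP-D3/TZVP in the gas phase and the energies are given in electronic energy, unless something else is named; a barrier is counted from the separate reactants, each as the data set optimised it on its own. The energies are the RGD1 data set's own, at B3LYP-D3/TZVP; the set assigned the saddle point to this reaction with a trained classifier and reports no path followed from it at a DFT level; bond orders and charges are ours, at B3LYP-D3(BJ)/def2-SVP on the data set's geometries.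

What has to be known at the beginning is which bonds change, and the drawn structures tell that. In the reactants C5 holds the imine nitrogen, the isopropyl group and O8, and O8 holds the amino nitrogen. C9 is bonded to O2 alone. In the product C9 stands between C5 and O8 and keeps O2 as a carbonyl oxygen. So C9-C5 forms, C9-O8 forms and C5-O8 breaks. The reacting atoms C9, C5 and O8 make a ring of three atoms at the transition state.

What would a solver guess from the structures alone? The forecaster reasoned that no catalyst and no polar medium assists, so that the three-membered arrangement would have to do all the work itself. It thought that the carbon of carbon monoxide would be a weak nucleophile toward C5. It reasoned that O8 would be a reluctant donor because of its amino substituent. The forecaster held that only the imine nitrogen could soften the step, by taking up positive charge at C5. A very high barrier was therefore expected. The forecaster argued that C9-O8 should be the tighter of the two new contacts, since it thought this bond would drive the loosening of C5-O8, and that C9-C5 should be the more stretched one.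

How high is the climb? The calculation gives a 53.5 kcal/mol barrier in electronic energy at B3LYP-D3/TZVP in the gas phase (above the separate reactants, each as the data set optimised it on its own). On the height of the barrier: the blind forecast of 55.0 kcal/mol for the barrier in electronic energy at B3LYP-D3/TZVP in the gas phase (above the separate reactants, each as the data set optimised it on its own) came out 1.5 kcal/mol too high, which counts as a hit.

Is anything won by the insertion? For the two sides the calculation gives a reaction energy of -10.6 kcal/mol in electronic energy at B3LYP-D3/TZVP in the gas phase (between the molecules of the two sides, each as the data set optimised it on its own). The way back then faces a 64.1 kcal/mol reverse barrier in electronic energy at B3LYP-D3/TZVP in the gas phase (above the product as the data set optimised it on its own).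

What does the ring look like at the saddle point? The calculated geometry has 1.59 Å for C9-C5 and 2.06 Å for C9-O8 and 1.87 Å for C5-O8 at the transition state. On the carbon-carbon contact: the forecast of 2.05 Å for C9-C5 came out 0.46 Å too long. On the new carbon-oxygen contact: the forecast of 1.95 Å for C9-O8 came out 0.11 Å too short, which counts as a hit.

Lengths of different kinds of bond are hard to set against each other, and a sceptic asks for a common scale. On what that scale is: charges are IAO charges and bond orders are Wiberg bond orders in the IAO basis, at B3LYP-D3(BJ)/def2-SVP on the data set's geometries. The calculation finds that the bond order of C9-O8 at the transition state, 0.32, is smaller than that of C9-C5, 0.80. The old bond keeps a bond order of 0.36 for C5-O8 at the transition state. On how far each new bond has come: C9-C5 has made 86% of its change in bond order, and C9-O8 has made 29% of its change in bond order. For the breaking bond, C5-O8 has made 65% of its change in bond order. Where does that place the saddle point between the two sides? By the calculation, the three forming and breaking bonds have made 60% of their change in bond order on average, and the saddle point is late.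

In short: a barrier of 53.5 kcal/mol in electronic energy at B3LYP-D3/TZVP in the gas phase (above the separate reactants, each as the data set optimised it on its own); C9-C5 further along than C9-O8 at the transition state. A second calculation, at the more reliable ωB97M-V/def2-TZVP//B3LYP-D3(BJ)/def2-SVP and with each molecule at its lowest located minimum, gives this step a forward barrier of 63.1 kcal/mol.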